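The question is which bonds change in the step `O=[N+]([O-])c1ccc(-c2cc[c:2](-[c:8]3[n:6][o:4][c:3](=O)[o:5]3)cc2)cc1>>O=[C:3]=[O:4].O=[N+]([O-])c1ccc(-c2cc[c:2]([N:6]=[C:8]=[O:5])cc2)cc1` and how high its barrier is.

Begin with the left-hand structure, `O=[c:3]1[o:4][n:6][c:8](-[c:2]2ccc(-c3ccc([N+](=O)[O-])cc3)cc2)[o:5]1`. Its five-membered ring runs C8, N6, O4, C3, O5 and back to C8. C8 is the ring carbon that carries the aryl group, bonded through C2 of a six-membered carbon ring. The para position of that ring carries a second six-membered carbon ring, and this one bears a nitro group at its own para position. C8 holds three neighbours: C2, N6 by a double bond as drawn, and O5. N6 has no substituent and is joined to C8 and O4 alone. C3 is a carbonyl carbon, with its exocyclic oxygen and the two ring oxygens O4 and O5 around it.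

On the right-hand side stand two molecules. One is carbon dioxide, `O=[C:3]=[O:4]`, made of C3, O4 and the exocyclic oxygen that C3 already carried. The other is the isocyanate `[O:5]=[C:8]=[N:6][c:2]1ccc(-c2ccc([N+](=O)[O-])cc2)cc1`, with the chain N6, C8, O5 and the nitro group as drawn on the left. All five ring atoms therefore end up in open chains, and the aryl group stands on N6 in place of C8.

Reading the labels across the arrow gives the list of bonds. C2-N6 forms. C2-C8 breaks, N6-O4 breaks and C3-O5 breaks, so three bonds break and one forms. C8-O5 rises to a double bond, and O4-C3 rises to a double bond. That settles the bonds, and the barrier remains.

Energies are electronic, at B3LYP-D3(BJ)/def2-SVP; the barrier is counted from the minimum at the reactant end of the path; each number in a solvent rests on single points at the gas-phase geometries and is set against the gas phase; 0.5 kcal/mol or less counts as about the same.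

The calculation finds a barrier of 42.3 kcal/mol in the gas phase for this step.

The conductor-like model lowers the barrier by 0.6 kcal/mol in acetonitrile and lowers it by 0.3 kcal/mol in toluene: the second counts as about the same as in the gas phase.

SMD lowers the barrier by 0.7 kcal/mol in acetonitrile and lowers it by 0.2 kcal/mol in toluene: the second counts as about the same as in the gas phase.

For each solvent the two continuum models, the conductor-like one and SMD, give barriers within 0.5 kcal/mol of each other.

The charges are IAO charges.

The labelled atoms are C2 of the aryl group and C8, N6, O4, C3 and O5 of the heterocycle as drawn: C2-N6 forms, C2-C8, N6-O4 and C3-O5 break, and C8-O5 and O4-C3 rise to double bonds.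

At the transition state the labelled atoms bear 0.35 e more charge, signs aside, than at the reactant end of the path.

Take 100 steps computed alike whose labelled atoms bear over 0.10 e more charge, signs aside, at the transition state: acetonitrile in the conductor-like model lowers the barrier in 62 of them, leaves it about the same in 21 and raises it in 17; this step is among the 62 with the lower barrier; in SMD acetonitrile lowers this step's barrier.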